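`CC1(C(=O)C(F)(F)F)CC[C:6](=[O+:4][O-:8])[CH2:9]C1`

The bonds to make and break are H9-O8 and H9-C9, in this reaction: `CC1(C(=O)C(F)(F)F)CC[C:6](=[O+:4][O-:8])[CH2:9]C1>>C[C@@]1(C(=O)C(F)(F)F)CC[C:6]([O:4][OH:8])=[CH:9]C1`. The step drawn here, read from left to right, is a 1,4-shift of a hydrogen from the syn alkyl group of a carbonyl oxide to its end oxygen.

Study note on the reactant: a six-membered carbocycle. Going round it, there is a quaternary carbon, two methylenes, C6, C9, one further methylene, and then the quaternary carbon again. That quaternary carbon lies three ring bonds from C6 in either direction. It bears a methyl group and a trifluoroacetyl group, which is a ketone carbonyl whose carbon is joined to the trifluoromethyl group. C6 bears no hydrogen. Its ring neighbours are C9 and an unlabelled methylene, and its third partner is O4, through the double bond C6-O4. O4 has the formal positive charge. O8 is joined to O4 by a single bond and to nothing else, and it has the formal negative charge, which leaves the molecule neutral overall. C9 is a methylene with two hydrogens, and H9 is the one that moves. Read off the drawing, C9, C6, O4 and O8 make an unbranched chain, with H9 on the C9 end.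

Now the changes. H9-C9 breaks and H9-O8 forms. C9-C6 rises to a double bond, and C6-O4 drops to a single bond. New in the product: a cyclohexene ring, a hydroperoxy group attached to C6 through O4 with the former H9 on O8, and a single hydrogen on C9. Neither oxygen has a formal charge.

In this class one molecule passes through the saddle point; its barriers here are measured from the reactant at its lowest located minimum, at B3LYP-D3(BJ)/def2-SVP, on that level's own geometries and harmonic frequencies, the gas ideal at 1 atm, 298.15 K. From electronic to Gibbs free energy a barrier adds three changes: zero-point energy, thermal enthalpy, and entropy times minus the temperature. A barrier of 12.6 kcal/mol in free energy stands beside this step's electronic barrier of 14.6 kcal/mol: the correction is -2.0 kcal/mol. The median of the corrections over 63 counted steps of this class is -2.4 kcal/mol; between -3.4 kcal/mol and -2.0 kcal/mol lie four of five; the step told here lies at the upper end of that range. An estimate for a further step of the class: its electronic barrier with 2.4 kcal/mol taken off, give or take 1.0 kcal/mol; at least four counted steps in five bear that out. Here: 12.2 kcal/mol with the median correction, 12.6 kcal/mol by the calculation: 0.4 kcal/mol apart, inside the margin.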